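Same in both reactions: the ring and what happens to it. Take the cyclobutyl member, `O=[S@@:8]1[CH2:2][CH:6]=[CH:4][C@H:9](C2CCC2)[O:3]1`. It has a six-membered ring of S8, O3, C9, C4, C6 and C2, with a double bond between C4 and C6 and a second oxygen on sulfur, outside the ring. The whole step is `O=[S@@:8]1[CH2:2][CH:6]=[CH:4][C@H:9](C2CCC2)[O:3]1>>O=[S:8]=[O:3].C1CC(/[CH:9]=[CH:4]/[CH:6]=[CH2:2])C1`. Two bonds break, C2-S8 and C9-O3. Sulfur dioxide leaves, with O3-S8 rising to a double bond, and the four ring carbons end up as a diene: C2-C6 and C4-C9 rise to double bonds, and C6-C4 drops to a single bond. The labels stand for the same atoms in both members.

The one change is the group on C9. Here it is a four-membered carbon ring; in `O=[N+]([O-])c1cccc([C@H:9]2[CH:4]=[CH:6][CH2:2][S@@:8](=O)[O:3]2)c1` it is a benzene ring with a nitro group at the meta position. C9 is an atom whose bond to O3 breaks, and the group sits directly on it. The other breaking bond, C2-S8, has its carbon three bonds from C9, either way round the ring.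

Open questions for later me: what does the swap do to the barrier? What happens at C9-O3, right next to the group? Does anything show up at C2-S8? Where does each reaction end?

What follows is electronic energy at ωB97M-V/def2-TZVP on geometries from B3LYP-D3(BJ)/def2-SVP in the gas phase wherever nothing else is named, with each barrier counted from the reactant at its lowest located minimum. On the barrier, from the 3-nitrophenyl member to the cyclobutyl member the barrier in electronic energy above the reactant at its lowest located minimum at ωB97M-V/def2-TZVP//B3LYP-D3(BJ)/def2-SVP in the gas phase goes up by 2.0 kcal/mol, from 20.7 kcal/mol to 22.7 kcal/mol.

Now each transition state. In both members the reacting atoms form a ring of six atoms, endo. Bond orders are Wiberg bond orders in the IAO basis, at B3LYP-D3(BJ)/def2-SVP. The bond on the changed carbon comes up for inspection now: how far has C9-O3 gone in each member, and how evenly do the two breaking bonds change? The two members are about the same in the mean share of their change in bond order that the two breaking bonds have made, the share of its change in bond order that C9-O3 has made and the synchronicity, all at the transition state.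

Next, the remote bond. C2-S8 stands at 47% of its change in bond order at the transition state of the 3-nitrophenyl member, and C2-S8 stands at 52% of its change in bond order at the transition state of the cyclobutyl member.

Where does the saddle point sit on the path? The transition state is central in both members.

And where does the step end, once sulfur dioxide and the diene have separated? The reaction energy in electronic energy between the separate, relaxed molecules of the two sides at ωB97M-V/def2-TZVP//B3LYP-D3(BJ)/def2-SVP in the gas phase for the 3-nitrophenyl member, 5.5 kcal/mol, is lower than that for the cyclobutyl member, 8.7 kcal/mol.

Back to the barrier for a final note: the barrier in electronic energy above the reactant at its lowest located minimum at B3LYP-D3(BJ)/def2-SVP in the gas phase for the cyclobutyl member, 19.1 kcal/mol, is higher than that for the 3-nitrophenyl member, 17.2 kcal/mol.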